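On the board we have `c12c(occ1)c[c:7]([c:5]([c:4]2[O:9][CH3:1])-[c:8]1[cH:10]c(n[n:6]1-[c:3]1ccc(c[cH:11]1)S(N)(=O)=O)-c1cnccc1)[OH:12]`. We begin at the sulfonamide group and cross its benzene ring, through C11, to C3, which is bonded to N6 of a five-membered pyrazole ring. Passing the pyridine ring on the far side of the pyrazole, we reach C10 and then C8, and C8-C5 takes us into the six-membered half of a benzofuran. That C5-C8 bond is the moving part. The step is a rotation about the bond linking two aromatic rings, through the flat form. Next to the axis, C4 bears a methoxy group, C7 bears a hydroxy group, N6 bears an aryl ring and C10 bears a hydrogen. In the flat form C4 lines up with C10, and C7 with N6. The neural network potential OrbMol v2 provided both energies and geometries.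

The forecaster, given only the drawing and the motion, weighed the oxygen groups on the fused side and the aryl ring on N6 against the lone hydrogen on C10, and noted that the five-membered ring splays its neighbours outward and eases the crowding. At the start the forecaster pictured the rings strongly twisted yet short of perpendicular, with a mild pull of conjugation toward flatness and the hydroxy group leaning toward the pi cloud of the aryl ring on N6 for a weak contact. That aryl ring, the forecaster reasoned, tilted away and stacked loosely against the benzofuran face. In the flat form the forecaster set the methoxy oxygen against the hydrogen on C10, a mild and perhaps even attractive contact, with the methyl turning out of plane. The main cost, the forecaster judged, lay where the hydroxy oxygen on C7 pressed against C3 and its ortho hydrogens, eased by the aryl ring turning perpendicular, by bonds bending outward and by the hydroxy hydrogen pointing away. Adding the lost weak contact and the strained angles, the forecaster settled on a moderate barrier, well below that of a fully substituted biaryl.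

Now we turn to the calculation. The potential mimics ωB97M-V with def2-TZVPD. The angle between the two ring planes is about 60° at the outset, 4° at the top and about 75° at the finish. For the twist at the start the forecast was 62°, about 2° too wide. The dihedral angle C4-C5-C8-N6 is 175° at the top. The angle C7-C5-C8 runs from 120° at the outset to 125° at the top and to 119° at the finish. On the edge where C4 faces C10, the closest contact at the top is O9···H10 at 2.08 Å. At the top, where C7 meets N6, O12···C3 is down to 2.54 Å. A turn about O9-C4 comes with the motion, and N6-C3 turns as well on the way. Gas-phase electronic energy is meant, counted from the starting minimum. The path demands a climb of 16.5 kcal/mol to the saddle point. The path began from one initial conformer. For the barrier the forecast was 15.0 kcal/mol, 1.5 kcal/mol too low. The end minus the start is 0.7 kcal/mol, too little to call one the lower. A second flat form, C4 beside N6, was left out.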